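`c1ccc([CH:7]=[N+:1]=[N-:6])cc1.C[C:2]#[C:8]C(F)(F)F`

Five atoms make up the ring in which the bonds change: C7, N1 and N6 of the diazo compound, and C2 and C8 of the alkyne. The reaction as drawn is `c1ccc([CH:7]=[N+:1]=[N-:6])cc1.C[C:2]#[C:8]C(F)(F)F>>C[C:2]1=[C:8](C(F)(F)F)[C@H:7](c2ccccc2)[N:1]=[N:6]1`. As drawn, from left to right, this step is a 1,3-dipolar cycloaddition of a diazo compound to an alkyne.

In the diazo compound C7 carries a phenyl group and one hydrogen and is joined to the central nitrogen N1, which bears a formal positive charge; the terminal nitrogen N6 bears a formal negative charge. In the alkyne C2 carries a methyl group and C8 a trifluoromethyl group, and the two carbons are joined by a triple bond. The two ends of the alkyne differ, and the drawing joins C7 to C8, the carbon with the trifluoromethyl group, and N6 to C2, the carbon with the methyl group. Two bonds form, C7-C8 and N6-C2, so the three atoms of the diazo chain and the two alkyne carbons close into a five-membered ring. C7-N1 drops to a single bond, and C8-C2, a triple bond in the alkyne, stands as a double bond in the ring. C7 becomes the one saturated ring atom, with a hydrogen, the phenyl group, N1 and C8 around it, and the formal charges of the diazo compound are absent from the ring as drawn.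

The setting, unless another is named: electronic energy, B3LYP-D3(BJ)/def2-SVP, the gas phase, with a barrier measured from the complex of the two partners. Here by bond order is meant the Wiberg bond order in the IAO basis. To follow the path, two pairs of atoms are the ones to watch: C7 with C8, and N6 with C2. 25% into the stretch of the path in which the bonds change, the electronic energy at B3LYP-D3(BJ)/def2-SVP in the gas phase stands at 14.6 kcal/mol above the complex of the two partners; C7-C8 is 2.37 Å long (bond order 0.18), N6-C2 is 2.40 Å long (0.17).

Where does the transition state lie? 35% of the stretch of the path in which the bonds change lies before the transition state. How far have the two forming bonds come at that saddle point? At the transition state the two forming bonds stand, on average, at 26% of their change in bond order; under 40% counts as early and over 60% as late, so it is early; the per cent of the stretch measures something else, the place on the way. How high is the barrier? The calculation gives a barrier that comes to 15.5 kcal/mol in electronic energy above the complex of the two partners at B3LYP-D3(BJ)/def2-SVP in the gas phase. Beside it stands a barrier that comes to 17.0 kcal/mol in electronic energy above the complex of the two partners at ωB97M-V/def2-TZVP//B3LYP-D3(BJ)/def2-SVP in the gas phase.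

Along the path the bonds change in one stage. C7 with C8, and N6 with C2, are again the atoms to look at. 73% into the stretch of the path in which the bonds change, the electronic energy at B3LYP-D3(BJ)/def2-SVP in the gas phase stands at 7.2 kcal/mol below the complex of the two partners; C7-C8 is 1.79 Å long (bond order 0.80), N6-C2 is 1.87 Å long (0.73). The point at 73% of that stretch is not the path's end: its energy stands 37.9 kcal/mol above the minimum at the product end of the path. Overall the calculation finds a reaction energy that comes to -45.1 kcal/mol in electronic energy between the minima at the two ends of the path at B3LYP-D3(BJ)/def2-SVP in the gas phase.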